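`c1cncc(-c2ccc[n:9][c:1]2[N:5]=[N+:4]=[N-:3])c1`

An azide group sits on C1 of a pyridine ring, and the ring nitrogen N9 stands next to C1. On the other side of C1, the neighbouring ring carbon carries a second pyridine ring, attached through one of its carbons. The reaction as drawn is `c1cncc(-c2ccc[n:9][c:1]2[N:5]=[N+:4]=[N-:3])c1>>c1cncc(-c2ccc[n:9]3[n:3][n:4][n:5][c:1]23)c1`.

As drawn, from left to right, this step is an azide-tetrazole ring closure.

What is the molecule on the left? It is a pyridine with two substituents on adjacent ring carbons: the second pyridine ring and the azide. The azide is a chain of three nitrogens, N5, N4 and N3, joined to the ring through N5. The chain is drawn with a positive formal charge on N4 and a negative formal charge on N3, and the molecule as a whole is neutral. N9 carries no substituent.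

What is the molecule on the right? It is a fused bicycle with the second pyridine ring as its substituent. The new ring has five members, four nitrogens and one carbon. It shares one edge with the old pyridine ring, the edge between C1 and N9. This molecule is drawn with no formal charges, and it is an isomer of the one on the left.

Which bonds are new, and which are gone? N9-N3 forms, between the ring nitrogen and the outer end of the azide chain. No bond is drawn as breaking. C1-N5, a single bond on the left, gains double-bond character as part of the new ring.

Energies, geometries and harmonic frequencies alike come from B3LYP-D3(BJ)/def2-SVP, gas phase; for both reaction energies the reactant side's energy is taken off the product side's: a difference between the reactant and the product, each at its lowest located minimum; the class is one in which one molecule becomes another.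

This step's reaction energy is -1.3 kcal/mol in electronic energy and -0.1 kcal/mol with zero-point energy: a correction of +1.2 kcal/mol.

Every vibration keeps some energy even at absolute zero, its zero-point energy; no molecule is gained or lost here, so the correction reflects stiffer or softer vibrations, not more or fewer of them.

Over 14,077 computed steps of every class in which one molecule becomes another (up to 26 non-hydrogen atoms), the median correction is 0.0 kcal/mol, four in five from -0.9 kcal/mol to +1.8 kcal/mol; for any such step of a class not counted here the electronic reaction energy stands as the estimate; margin 1.8 kcal/mol.

Counting this class alone, 401 steps give a median correction of +1.0 kcal/mol, four in five between +0.9 kcal/mol and +1.7 kcal/mol; the step told here stands inside that range.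

Knowing the class sharpens the estimate: add 1.0 kcal/mol to the electronic reaction energy of a further step to reach the one with zero-point energy, margin 0.7 kcal/mol (how far that range reaches from its median); neither margin says how accurate a reaction energy is at this level: each measures the spread of the correction.

This step by the coarser rule: -1.3 kcal/mol unchanged, against -0.1 kcal/mol from the calculation, a gap of 1.2 kcal/mol, inside that rule's margin of 1.8 kcal/mol.

By the class's median, -1.3 kcal/mol plus 1.0 kcal/mol, the estimate for this step is -0.3 kcal/mol: a gap of 0.2 kcal/mol to the computed -0.1 kcal/mol, inside the class's margin of 0.7 kcal/mol; of the two the class's rule lands nearer.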